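Let us begin with the bonds to be made and broken, read off the labels of this reaction: `O=c1o[cH:3][c:5](C(F)(F)F)[cH:2][cH:7]1.CC(=O)[C:9]#[CH:6]>>CC(=O)[C:9]1=[CH:6][C@H:3]2OC(=O)[C@@H:7]1[CH:2]=[C:5]2C(F)(F)F`. As drawn, from left to right, this step is a Diels-Alder reaction of a 2-pyrone with an alkyne.

What are you looking at? On the left stands the pyrone, `O=c1ccc(C(F)(F)F)co1`, a six-membered ring of five carbons and one oxygen, with a carbonyl group at the carbon next to that oxygen. Beside it stands the alkyne, `C#CC(C)=O`, and on the right stands the product, `CC(=O)C1=C[C@H]2OC(=O)[C@@H]1C=C2C(F)(F)F`.

Which bonds are new? There are two, C7-C9 and C3-C6. Each joins a carbon of the pyrone ring to one end of the alkyne: C7 meets C9, and C3 meets C6. And which bonds break? Between the labelled atoms, none breaks outright. Four bonds change their order instead, and you can follow them round the ring. Write the pyrone with localised double bonds and you have one at C5-C3 and one at C7-C2, with C2-C5 as a single bond between them. C5-C3 drops to a single bond. C7-C2 drops to a single bond. C2-C5 rises to a double bond. On the other molecule, the triple bond C9-C6 becomes a double bond.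

What do the reacting atoms carry? C7 bears one hydrogen and has the ring's carbonyl carbon as its neighbour. C3 bears one hydrogen and is bound to the ring oxygen. The trifluoromethyl group stands on C5, which lies between C3 and C2, and C2 bears one hydrogen. On the alkyne, C9 bears the acetyl group, while C6 is the terminal carbon with its one hydrogen.

Now read the product. C3 and C7 are its two bridgeheads, each a saturated carbon that keeps its hydrogen. Three bridges link them: C5 and C2 with their double bond, C6 and C9 with theirs, and the ring oxygen with the carbonyl carbon. The atoms C3, C5, C2, C7, C9 and C6 make up a new six-membered carbon ring, and the lactone spans it.

Where, then, between these two structures does the saddle point lie?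

Energies are electronic, at B3LYP-D3(BJ)/def2-SVP in the gas phase, counted from the complex of the two partners; how far a bond has come means the share made of its change in Wiberg bond order between the path's two ends. The barrier comes to 22.4 kcal/mol, the reaction energy to -33.4 kcal/mol. The saddle point has C7-C9 at 2.44 Å (bond order 0.23) and C3-C6 at 2.05 Å (bond order 0.42). At the saddle point the two forming bonds have come 33% of their way on the mean; its class, 157 steps computed alike, has a median of 33%, with eight of ten from 31% to 35%: this step lies inside that span. Of these steps the half with a reaction energy of -31.9 kcal/mol or under has its saddle points at a median of 32%, the other half at 34%: in this class the bonds have come less far at the saddle points of the more downhill steps; this step is of the more downhill half. Taken class by class, 154 classes computed alike: the classes' saddle points lie at a median of 26% in the third with the most downhill median reaction energies (-108.0 kcal/mol to -35.0 kcal/mol), 39% in the middle third, 51% in the third at the uphill end (-10.0 kcal/mol to +38.3 kcal/mol); this step's class, at -31.9 kcal/mol, belongs to the middle third; for related steps textbooks know this direction, the more downhill the earlier the saddle point, as the Hammond postulate. Within 2 points of the median of this step's class: there lie eight of ten or more of its steps, and so much a next step of the class has to allow for; less far the more downhill that next step is.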